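Two bonds have to be made in `COC(=O)[CH:2]=[N+:9]=[N-:8].C[C:1](C1CC1)=[S:7]>>COC(=O)[C@H:2]1[N:9]=[N:8][C@@:1](C)(C2CC2)[S:7]1`: C2-S7 and N8-C1. None has to be broken outright. As drawn, from left to right, this step is a 1,3-dipolar cycloaddition of a diazo compound to a thiocarbonyl group.

The partners can be read from the drawing. In `COC(=O)[CH:2]=[N+:9]=[N-:8]` the carbon C2 carries one hydrogen and a methyl ester group, and it is joined by a double bond to N9, which bears the formal positive charge; N8, at the end of the chain, bears the formal negative charge. In `C[C:1](=[S:7])C1CC1` the carbon C1 carries a methyl group and a cyclopropyl ring and is joined by a double bond to S7. The labels say which atoms meet: S7 goes to C2 and N8 goes to C1, so a five-membered ring closes, made up of C2, N9, N8, C1 and S7. C2-N9 drops to a single bond, and S7-C1 drops to a single bond. In the drawn product C2 keeps its hydrogen and its ester group, C1 keeps its methyl group and its cyclopropyl ring, and both carbons are stereocentres.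

What the drawing leaves open is how the two new bonds develop along the path, and how high the path climbs on the way. Both matters need the calculation. Bond orders are Wiberg bond orders in the IAO basis. The level is B3LYP-D3(BJ)/def2-SVP in the gas phase and the energies are given in electronic energy, unless something else is named; a barrier is counted from the complex of the two partners.

The atoms to watch are C2, S7, N8 and C1: at 4% of the stretch of the path in which the bonds change the electronic energy at B3LYP-D3(BJ)/def2-SVP in the gas phase is 6.4 kcal/mol above the complex of the two partners, with C2-S7 at 2.80 Å (bond order 0.06), N8-C1 at 2.57 Å (0.07).

Where does the transition state lie? The transition state lies at 45% of the stretch of the path in which the bonds change. Its reacting atoms form a ring of five atoms, and it is s-cis: the non-reacting carbonyl group on C2 has its oxygen on the same side of its bond to C2 as the double bond C2-N9.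

How high does the path climb to that point? The climb comes out as a barrier in electronic energy above the complex of the two partners at B3LYP-D3(BJ)/def2-SVP in the gas phase that comes to 14.8 kcal/mol. Beside it stands a barrier in electronic energy above the complex of the two partners at ωB97M-V/def2-TZVP//B3LYP-D3(BJ)/def2-SVP in the gas phase that comes to 16.7 kcal/mol.

How far have the two forming bonds come at that saddle point? The two forming bonds have made 37% of their change in bond order at the transition state, on average: by that measure (under 40% early, over 60% late) it is early; where it lies on the way, in per cent of the stretch, is another measure.

Do C2-S7 and N8-C1 change together, or one after the other? Along the path C2-S7 and N8-C1 change together. For each new bond on its own, C2-S7 reaches half of its change at 54% of the stretch of the path in which the bonds change, and N8-C1 reaches half of its change at 55% of that stretch.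

Look again at C2-S7 and N8-C1: at 99% of the stretch of the path in which the bonds change the electronic energy at B3LYP-D3(BJ)/def2-SVP in the gas phase is 8.6 kcal/mol below the complex of the two partners, with C2-S7 at 1.93 Å (bond order 0.91), N8-C1 at 1.53 Å (0.93). The point at 99% of that stretch is not the path's end: its energy stands 3.1 kcal/mol above the minimum at the product end of the path. The calculation gives a -11.7 kcal/mol reaction energy in electronic energy between the minima at the two ends of the path at B3LYP-D3(BJ)/def2-SVP in the gas phase. On the same geometries the more reliable ωB97M-V/def2-TZVP gives this step a reaction energy of -19.0 kcal/mol.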